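`COC(=O)Oc1ccc(-[c:8]2[n:1][n:2][n:3](C)[n:7]2)cc1`

C8-N1 and N3-N2 are the bonds that have to break in `COC(=O)Oc1ccc(-[c:8]2[n:1][n:2][n:3](C)[n:7]2)cc1>>COC(=O)Oc1ccc([C:8]#[N+:7][N-:3]C)cc1.[N:1]#[N:2]`. No bond forms as drawn. N1 and N2 leave the five-membered ring as `N#N`, and N3, which carries the methyl group, stays attached to N7. C8 and N7 are joined by a triple bond in the drawn product `C[N-][N+]#Cc1ccc(OC(=O)OC)cc1`. As drawn, from left to right, this step is a loss of dinitrogen from a 2,5-disubstituted tetrazole to a nitrile imine.

How high is the saddle point between these two ends? To which kind of energy does that height belong, and from which point is it counted? Each of these questions has to be settled before a figure can be called the barrier.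

For the reference figure, energies are given in electronic energy at ωB97M-V/def2-TZVP//B3LYP-D3(BJ)/def2-SVP in the gas phase, unless something else is named, and a barrier is counted from the reactant at its lowest located minimum. On that footing, the calculation places the saddle point at a barrier of 52.1 kcal/mol in electronic energy above the reactant at its lowest located minimum at ωB97M-V/def2-TZVP//B3LYP-D3(BJ)/def2-SVP in the gas phase.

What happens once the nuclei are allowed their vibrations? The zero-point term comes next, and the count stands at a barrier of 48.3 kcal/mol in electronic energy with zero-point energy above the reactant at its lowest located minimum at ωB97M-V/def2-TZVP//B3LYP-D3(BJ)/def2-SVP in the gas phase. Going from electronic energy to electronic energy with zero-point energy at B3LYP-D3(BJ)/def2-SVP in the gas phase lowers the barrier, counted from the reactant at its lowest located minimum, by 3.8 kcal/mol.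

What is the enthalpy of activation, and where does it place the saddle point? It is the heat taken up at constant pressure on going from the reactant to the transition state. The computed value is a barrier of 49.0 kcal/mol in enthalpy above the reactant at its lowest located minimum at ωB97M-V/def2-TZVP//B3LYP-D3(BJ)/def2-SVP in the gas phase. Going from electronic energy to enthalpy at B3LYP-D3(BJ)/def2-SVP in the gas phase lowers the barrier, counted from the reactant at its lowest located minimum, by 3.1 kcal/mol.

And the free energy? The harmonic treatment brings a barrier of 47.3 kcal/mol in free energy (harmonic, 1 atm) above the reactant at its lowest located minimum at ωB97M-V/def2-TZVP//B3LYP-D3(BJ)/def2-SVP in the gas phase. Going from electronic energy to free energy (harmonic, 1 atm) at B3LYP-D3(BJ)/def2-SVP in the gas phase lowers the barrier, counted from the reactant at its lowest located minimum, by 4.8 kcal/mol.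

How much hangs on the treatment of the low modes? Handled after Grimme, they bring a barrier of 47.5 kcal/mol in free energy (low modes after Grimme, 1 atm) above the reactant at its lowest located minimum at ωB97M-V/def2-TZVP//B3LYP-D3(BJ)/def2-SVP in the gas phase. Going from electronic energy to free energy (low modes after Grimme, 1 atm) at B3LYP-D3(BJ)/def2-SVP in the gas phase lowers the barrier, counted from the reactant at its lowest located minimum, by 4.6 kcal/mol.

Does the standard state move these free energies? With the molar standard state, the two treatments stand at a barrier of 47.3 kcal/mol in free energy (harmonic, 1 M) above the reactant at its lowest located minimum at ωB97M-V/def2-TZVP//B3LYP-D3(BJ)/def2-SVP in the gas phase and a barrier of 47.5 kcal/mol in free energy (low modes after Grimme, 1 M) above the reactant at its lowest located minimum at ωB97M-V/def2-TZVP//B3LYP-D3(BJ)/def2-SVP in the gas phase.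

From where is the count made? The step starts from one molecule, and two zeros stand open for it. The count so far has used one of them. The other brings a barrier of 51.9 kcal/mol in electronic energy above the minimum at the reactant end of the path at ωB97M-V/def2-TZVP//B3LYP-D3(BJ)/def2-SVP in the gas phase.

Where does the step lead? The step has a 25.3 kcal/mol reaction energy in electronic energy between the minima at the two ends of the path at B3LYP-D3(BJ)/def2-SVP in the gas phase. The calculation also finds a 26.8 kcal/mol reaction energy in electronic energy between the minima at the two ends of the path at ωB97M-V/def2-TZVP//B3LYP-D3(BJ)/def2-SVP in the gas phase.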